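`COC(=O)[C:3](/[CH:8]=[CH:2]/c1ccccn1)=[N+:7]=[N-:9]`

The bonds to be made and broken lie among five atoms, C3, C8, C2, N9 and N7, and the reaction as drawn names them: `COC(=O)[C:3](/[CH:8]=[CH:2]/c1ccccn1)=[N+:7]=[N-:9]>>COC(=O)[C:3]1=[CH:8][C@@H:2](c2ccccn2)[N:9]=[N:7]1`. The step drawn here, read from left to right, is a 1,5-electrocyclisation of a vinyldiazo compound to a 3H-pyrazole.

The reactant is a neutral molecule with formal charges on its diazo unit. C3 is double-bonded to N7, which carries the positive charge, and N7 is double-bonded to the outer nitrogen N9, which carries the negative charge. C3 is also joined by a single bond to C8, and C8 is double-bonded to C2. This gives an open chain of five atoms, running from N9 through N7, C3 and C8 to C2.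

The account of the step can be read along that chain. Its two ends meet: C2-N9 forms, a new bond between the carbon end and the nitrogen end. C8-C3 rises to a double bond, and C2-C8 and C3-N7 each drop to a single bond. N7-N9 is drawn as a double bond on both sides of the arrow, and the drawing alone says nothing of any change in it. Every link of the open chain is still present in the product, and the new bond closes a ring. That ring has five atoms: C3, C8, C2, N9 and N7. The product is drawn without formal charges.

The groups at these atoms are as follows. C3 carries the methyl ester group, joined through its carbonyl carbon, and in the product C3 stands in the ring between N7 and C8. C8 carries one hydrogen in both structures. C2 carries one hydrogen and a pyridine ring, attached through the ring carbon next to the ring nitrogen. In the reactant, the pyridine ring and C3 stand on opposite sides of the double bond between C8 and C2. In the product, C2 is a saturated ring carbon with four different neighbours, and it is drawn as one enantiomer. N7 and N9 carry no group in either structure. The ester group and the pyridine ring appear unchanged in the product.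

Energies are electronic, at B3LYP-D3(BJ)/def2-SVP in the gas phase, counted from the minimum at the reactant end of the path; how far a bond has come means the share made of its change in Wiberg bond order between the path's two ends. This step's barrier is 28.2 kcal/mol and its reaction energy +6.2 kcal/mol. The saddle point in numbers: C2-N9 2.15 Å (bond order 0.43). At the saddle point the forming bond has come 40% of its way; its class, 58 steps computed alike, has a median of 41%, with eight of ten from 38% to 43%: this step lies inside that span. Of these steps the half with a reaction energy of -2.4 kcal/mol or under has its saddle points at a median of 40%, the other half at 42%: in this class the bonds have come less far at the saddle points of the steps with the lower reaction energies; this step is of the half with the higher reaction energies. Three classes computed alike, in the order of their median reaction energies, each with that median and with the median of how far the bonds have come at its saddle points: 222 steps of the kind a diimide reduction of an alkene: -71.4 kcal/mol, 21%; 342 steps of the kind a [2+2] cycloaddition of a ketene with a carbonyl compound to a beta-lactone: -30.7 kcal/mol, 34%; this step's own class, 58 steps: -2.4 kcal/mol, 41%. This step's reaction energy is better taken from ωB97M-V/def2-TZVP, which on the same geometries gives -3.2 kcal/mol. Whether the step is uphill or downhill therefore depends on the level. At ωB97M-V/def2-TZVP the median reaction energy for this step's class would be about -9 kcal/mol in place of -2.4 kcal/mol.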